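`C=C(/[CH:6]=[CH:5]\O)[N:9](C)O`

A hydroxyl group sits on C5, and C6 is joined to an unlabelled carbon that bears a terminal methylene group and also carries N9, which holds a methyl group and a hydroxyl group: `C=C(/[CH:6]=[CH:5]\O)[N:9](C)O>>C=C1[CH-:6][C@@H:5](O)[N@+:9]1(C)O`.

The class of this step gathers steps that start from one molecule, drawn from a public data set and recomputed alike, in each of which, as here, a carbon-nitrogen bond forms and a carbon-carbon double bond becomes a single bond. The sorting looks at the changing bonds and at which of them share an atom, at nothing beyond in the molecule; the members hold up to 10 non-hydrogen atoms.

What does the reactant hold? It is an open chain with no ring and no formal charge. C5 and C6 each carry one hydrogen and share a double bond, with the hydroxyl oxygen on C5 drawn cis to the unlabelled carbon on C6. That carbon stands between this double bond and the double bond of the methylene group.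

Which bonds change? N9 and C5 stand two atoms apart along the chain, with the unlabelled carbon and C6 between them. N9-C5 forms, and C5-C6 drops to a single bond.

What is new in the product? It holds a four-membered ring of three carbons and one nitrogen, with the methylene group outside the ring. N9 now bears a formal positive charge, C6 bears a formal negative charge, and C5 is a stereocentre carrying hydrogen, hydroxyl, C6 and N9.

Gas phase, electronic energies, barriers from the minimum at the reactant end of the path; the geometries come from B3LYP-D3(BJ)/def2-SVP. From B3LYP-D3(BJ)/def2-SVP to ωB97M-V/def2-TZVP this step's barrier goes from 59.5 kcal/mol to 58.3 kcal/mol: by -1.2 kcal/mol. Its class, 96 steps computed alike, has a median of -0.5 kcal/mol for that change, with eight of ten from -3.4 kcal/mol to +2.8 kcal/mol: this step lies inside that span. The class's median move is small, -0.5 kcal/mol, so it is the allowance that counts; take the barrier at B3LYP-D3(BJ)/def2-SVP of a next step computed alike and add the median of its class; the barrier at ωB97M-V/def2-TZVP should lie within 3.3 kcal/mol of that: in the class itself that held for eight of ten or more of the steps. This step's own barriers, 59.5 kcal/mol at B3LYP-D3(BJ)/def2-SVP and 58.3 kcal/mol at ωB97M-V/def2-TZVP, differ by 1.2 kcal/mol; the class's median added gives a sum of 59.0 kcal/mol, 0.7 kcal/mol away: within the allowance. The 96 steps counted include this step.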